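`C[C:1](=O)[O:3][CH2:2][O:8]O`

C1-O8 is the bond to form, C1-O3 and C2-O8 are the bonds to break, with C2-O3 as a fourth bond in play: `C[C:1](=O)[O:3][CH2:2][O:8]O>>[O:3]=[CH2:2].C[C:1](=O)[O:8]O`. Its class: steps of two public data sets, computed anew, in which bonds between the same elements form, break and change their order in the same pattern. The starting material, `C[C:1](=O)[O:3][CH2:2][O:8]O`, is acetoxymethyl hydroperoxide, an ester of acetic acid with a hydroperoxymethyl group on the ester oxygen. Read along the chain, it starts with a methyl group on the carbonyl carbon C1, which also carries its double-bonded oxygen and the single-bonded ester oxygen O3. O3 links C1 to the methylene carbon C2. C2 has two hydrogens and a second oxygen, O8, so two oxygens sit on this one carbon. O8 is the oxygen of the hydroperoxy group bonded to C2, and the other oxygen of that group carries the hydrogen. O3 and C2 stand between C1 and O8 in the chain. The molecule has no ring and, as drawn, no formal charge.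

In this step C1-O3 breaks and C2-O8 breaks, while C1-O8 forms and C2-O3 rises to a double bond. At the saddle point the reacting atoms C1, O3, C2 and O8 form a ring of four atoms. The oxygen-oxygen bond of the hydroperoxy group stands on both sides of the drawn reaction, and no hydrogen changes its atom. The new C1-O8 bond gives `C[C:1](=O)[O:8]O`, peracetic acid, in which C1 bears the methyl group, the carbonyl oxygen and O8. The new double bond gives `[CH2:2]=[O:3]`, formaldehyde, in which C2 bears its two hydrogens and O3.

On geometries from B3LYP-D3(BJ)/def2-SVP throughout: electronic energies in the gas phase, with barriers from the minimum at the reactant end of the path. This step's barrier is 58.4 kcal/mol at M06-2X/def2-TZVP and 55.0 kcal/mol at ωB97M-V/def2-TZVP: it moves by -3.4 kcal/mol. That move has a median of -3.6 kcal/mol in its class (112 steps computed alike) and runs from -5.0 kcal/mol to -2.8 kcal/mol in eight of ten: this step lies inside that span. Add the class's median to a barrier at M06-2X/def2-TZVP: in eight of ten or more of these steps the sum lay within 1.4 kcal/mol of the barrier at ωB97M-V/def2-TZVP; on a next step of the class allow for as much. On this step itself 58.4 kcal/mol with the median added gives 54.8 kcal/mol, 0.2 kcal/mol from the 55.0 kcal/mol at ωB97M-V/def2-TZVP: within that allowance; without the median added the miss is 3.4 kcal/mol; this step is itself among the 112 steps counted.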